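In `N#C[C:1]1=[C:5](Br)[C@@H:2]2O[C@H:6]1[CH:3]=[CH:7]2>>N#C[c:1]1[c:5](Br)[cH:2]o[cH:6]1.[CH:7]#[CH:3]`, two bonds have to break, C2-C7 and C6-C3. What has to be made? The drawing joins no pair of atoms that was apart; the changes lie within bonds that already exist. C2-C5 rises to a double bond, and C1-C6 rises to a double bond. C5-C1 drops to a single bond. C3 and C7 stay joined and leave as a two-carbon unit, with C3-C7 drawn as a triple bond. The oxygen stays bonded to C2 and C6, and the five-membered ring that holds it, with C1 and C5, stays whole. The bromine remains on C5 and the cyano group on C1. The step drawn here, read from left to right, is a retro-Diels-Alder loss of an alkyne from a 7-oxanorbornadiene to a furan.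

The saddle point and the minima on both sides were optimised at B3LYP-D3(BJ)/def2-SVP in gas phase. A careful reader has two things to ask. How high is the barrier on these geometries? And how large is the difference when other levels are applied as single points to them? Barriers are counted from the reactant at its lowest located minimum; unless something else is named they are given in electronic energy, in the gas phase, at B3LYP-D3(BJ)/def2-SVP. The step faces a barrier of 39.2 kcal/mol at B3LYP-D3(BJ)/def2-SVP in the gas phase, in electronic energy, above the reactant at its lowest located minimum.

Four further levels are on hand, each as a single point. The earliest of them in this account yields a barrier of 42.9 kcal/mol at M06-2X/6-31G(d)//B3LYP-D3(BJ)/def2-SVP in the gas phase, in electronic energy, above the reactant at its lowest located minimum. The next one brings a barrier of 43.7 kcal/mol at PBE0-D3(BJ)/def2-TZVP//B3LYP-D3(BJ)/def2-SVP in the gas phase, in electronic energy, above the reactant at its lowest located minimum. Then comes a barrier of 43.3 kcal/mol at ωB97M-V/def2-TZVP//B3LYP-D3(BJ)/def2-SVP in the gas phase, in electronic energy, above the reactant at its lowest located minimum. The fourth single point yields a barrier of 44.2 kcal/mol at ωB97X-D/def2-TZVP//B3LYP-D3(BJ)/def2-SVP in the gas phase, in electronic energy, above the reactant at its lowest located minimum.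

What of the other end of the path, with the furan and the alkyne apart? For the two sides, the calculation gives an 18.9 kcal/mol reaction energy at B3LYP-D3(BJ)/def2-SVP in the gas phase, in electronic energy, between the separate, relaxed molecules of the two sides. The single points begin with a 21.8 kcal/mol reaction energy at M06-2X/6-31G(d)//B3LYP-D3(BJ)/def2-SVP in the gas phase, in electronic energy, between the separate, relaxed molecules of the two sides. Next stands a 25.1 kcal/mol reaction energy at PBE0-D3(BJ)/def2-TZVP//B3LYP-D3(BJ)/def2-SVP in the gas phase, in electronic energy, between the separate, relaxed molecules of the two sides. Then comes a 19.4 kcal/mol reaction energy at ωB97M-V/def2-TZVP//B3LYP-D3(BJ)/def2-SVP in the gas phase, in electronic energy, between the separate, relaxed molecules of the two sides. The fourth single point brings an 18.6 kcal/mol reaction energy at ωB97X-D/def2-TZVP//B3LYP-D3(BJ)/def2-SVP in the gas phase, in electronic energy, between the separate, relaxed molecules of the two sides.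

Back to the saddle point, and to the sceptic's second question: how large is each difference in the barrier, and in which direction? Taking the levels in the same sequence, with B3LYP-D3(BJ)/def2-SVP as the reference, M06-2X/6-31G(d)//B3LYP-D3(BJ)/def2-SVP gives a barrier, counted from the reactant at its lowest located minimum, that is 3.7 kcal/mol higher, in electronic energy in the gas phase. For the next one, with B3LYP-D3(BJ)/def2-SVP as the reference, PBE0-D3(BJ)/def2-TZVP//B3LYP-D3(BJ)/def2-SVP gives a barrier, counted from the reactant at its lowest located minimum, that is 4.5 kcal/mol higher, in electronic energy in the gas phase. The third entry needs its own statement: with B3LYP-D3(BJ)/def2-SVP as the reference, ωB97M-V/def2-TZVP//B3LYP-D3(BJ)/def2-SVP gives a barrier, counted from the reactant at its lowest located minimum, that is 4.1 kcal/mol higher, in electronic energy in the gas phase. Finally, with B3LYP-D3(BJ)/def2-SVP as the reference, ωB97X-D/def2-TZVP//B3LYP-D3(BJ)/def2-SVP gives a barrier, counted from the reactant at its lowest located minimum, that is 5.0 kcal/mol higher, in electronic energy in the gas phase.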